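Looking at `C1CC1/[CH:8]=[CH:3]\[O:2][CH2:6][CH:5]=[CH2:7]`, the forecaster thought of a shift around a six-membered array of reacting atoms. The drawn structures say what has to happen on the way to `C1CC1[C@@H:8]([CH2:7][CH:5]=[CH2:6])[CH:3]=[O:2]`. O2-C6 breaks and C8-C7 forms. C3-O2 rises to a double bond, C8-C3 drops to a single bond. On the allyl side C6-C5 rises to a double bond and C5-C7 drops to a single bond. The cyclopropyl ring stays on C8 throughout.

On the barrier, the forecaster reasoned that the cyclopropyl group on C8 should stabilise the carbon that receives the new bond. It expected this to take something off the barrier. The forecaster also reasoned that the boat arrangement would cost extra energy against a chair, so the guessed barrier was set with that penalty in it. For the geometry, the forecaster pictured a new carbon-carbon bond that would still be long at the saddle point. It expected the carbon-oxygen bond to be only moderately stretched there. As for position, the forecaster argued that delocalisation around the six reacting atoms should decide where the transition state lies, and it guessed a central one although the step should release a good deal of energy.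

Now the calculation, geometry to begin with. The reacting atoms form a ring of six atoms in a boat shape. For the bond being made, the optimised saddle point has a C8-C7 distance of 2.52 Å at the transition state, against a C8-C7 distance of 1.55 Å at the product end of the path. The blind forecast of 2.30 Å for C8-C7 at the transition state was 0.22 Å too short. The bond being given up starts with an O2-C6 distance of 1.43 Å at the reactant end of the path and shows an O2-C6 distance of 2.06 Å at the transition state. For this second length, the forecast of 1.95 Å for O2-C6 was 0.11 Å too short, which counts as a hit.

Next question for my notes: how far along is each bond? A note on terms: by bond order is meant the Wiberg bond order in the IAO basis, by charge the IAO charge, at B3LYP-D3(BJ)/def2-SVP. The computed values are a C8-C7 bond order of 0.25 at the transition state and an O2-C6 bond order of 0.34. Converted to progress, C8-C7 stands at 26% of its change in bond order, while O2-C6 stands at 64% of its change in bond order. The calculation also says that on average the two forming and breaking bonds stand at 45% of their change in bond order. Regarding where the saddle point sits on the path, the blind forecast that the transition state would be central holds: the transition state is central.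

Finally the energies. Convention to remember: what follows is free energy (low modes after Grimme, 1 M) at ωB97M-V/def2-TZVP on geometries from B3LYP-D3(BJ)/def2-SVP in the gas phase wherever nothing else is named, with each barrier counted from the reactant at its lowest located minimum. The step as a whole comes with a -17.2 kcal/mol reaction energy in free energy (low modes after Grimme, 1 M) between the separate, relaxed molecules of the two sides at ωB97M-V/def2-TZVP//B3LYP-D3(BJ)/def2-SVP in the gas phase. The climb to the boat saddle point is a barrier in free energy (low modes after Grimme, 1 M) above the reactant at its lowest located minimum at ωB97M-V/def2-TZVP//B3LYP-D3(BJ)/def2-SVP in the gas phase that comes to 36.0 kcal/mol. On that height, the blind forecast of 34.0 kcal/mol for the barrier in free energy (low modes after Grimme, 1 M) above the reactant at its lowest located minimum at ωB97M-V/def2-TZVP//B3LYP-D3(BJ)/def2-SVP in the gas phase was 2.0 kcal/mol too low, which counts as a hit.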